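A: Start with the groups on the reacting atoms in `N#CC/[CH:3]=[CH:9]/[CH:6]=[CH:8]/CCC[CH:2]=[CH2:4]>>N#CC[C@@H:3]1[CH2:4][C@@H:2]2CCC[C@@H:8]2[CH:6]=[CH:9]1`. C3 carries a cyanomethyl group. C3 and C8 are the ends of a run of two conjugated double bonds through C9 and C6. C8 carries a tether of three methylene groups that runs to C2, and C2 bears the methylene end C4.

B: Which bonds must change?

A: Two bonds form: C8-C2 and C3-C4. C6-C9 rises to a double bond, while C8-C6, C9-C3 and C2-C4 each drop to a single bond. The product as drawn has a five-membered ring, made of C8, C2 and the tether, fused to a six-membered ring that holds C3, C4, C2, C8, C6 and C9.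

A: The step drawn here, read from left to right, is an intramolecular Diels-Alder reaction.

B: What shape has the saddle point, and at which level was the geometry found?

A: At the saddle point the ring fusion is cis. That saddle point and the minima on both sides were optimised at B3LYP-D3(BJ)/def2-SVP, and every other level here is a single point on those geometries.

B: Then what is open? How far does the barrier differ from level to level, in which direction does each level differ, and how high is the barrier at each one?

A: The setting, unless another is named: electronic energy, B3LYP-D3(BJ)/def2-SVP, the gas phase, with a barrier measured from the reactant at its lowest located minimum.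

B: Which level do you take up first?

A: In the calculation, going from B3LYP-D3(BJ)/def2-SVP to M06-2X/6-311+G(d,p)//B3LYP-D3(BJ)/def2-SVP, in electronic energy in the gas phase, raises the barrier, counted from the reactant at its lowest located minimum, by 3.3 kcal/mol.

B: Same method, other basis set?

A: Here going from B3LYP-D3(BJ)/def2-SVP to M06-2X/6-31G(d)//B3LYP-D3(BJ)/def2-SVP, in electronic energy in the gas phase, raises the barrier, counted from the reactant at its lowest located minimum, by 2.1 kcal/mol.

B: And a different functional?

A: For that one, going from B3LYP-D3(BJ)/def2-SVP to PBE0-D3(BJ)/def2-TZVP//B3LYP-D3(BJ)/def2-SVP, in electronic energy in the gas phase, moves the barrier, counted from the reactant at its lowest located minimum, by 0.5 kcal/mol: the two values count as about the same.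

B: Two levels remain.

A: For the first of them, going from B3LYP-D3(BJ)/def2-SVP to ωB97M-V/def2-TZVP//B3LYP-D3(BJ)/def2-SVP, in electronic energy in the gas phase, raises the barrier, counted from the reactant at its lowest located minimum, by 5.0 kcal/mol. For the second, going from B3LYP-D3(BJ)/def2-SVP to ωB97X-D/def2-SVP//B3LYP-D3(BJ)/def2-SVP, in electronic energy in the gas phase, raises the barrier, counted from the reactant at its lowest located minimum, by 3.8 kcal/mol.

B: How high are the barriers themselves, in that same order?

A: The barrier in electronic energy above the reactant at its lowest located minimum in the gas phase, always with the saddle point and the minima on both sides as optimised at B3LYP-D3(BJ)/def2-SVP, comes to 22.6 kcal/mol at B3LYP-D3(BJ)/def2-SVP, 25.9 kcal/mol at M06-2X/6-311+G(d,p), 24.7 kcal/mol at M06-2X/6-31G(d), 22.1 kcal/mol at PBE0-D3(BJ)/def2-TZVP, 27.6 kcal/mol at ωB97M-V/def2-TZVP and 26.4 kcal/mol at ωB97X-D/def2-SVP.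

B: Now the reaction energy, level by level, in that order again.

A: For the product against the reactant, the calculation finds a -34.0 kcal/mol reaction energy at B3LYP-D3(BJ)/def2-SVP in the gas phase, in electronic energy, between the reactant and the product, each at its lowest located minimum. Next comes a -36.4 kcal/mol reaction energy at M06-2X/6-311+G(d,p)//B3LYP-D3(BJ)/def2-SVP in the gas phase, in electronic energy, between the reactant and the product, each at its lowest located minimum. Then stands a -40.0 kcal/mol reaction energy at M06-2X/6-31G(d)//B3LYP-D3(BJ)/def2-SVP in the gas phase, in electronic energy, between the reactant and the product, each at its lowest located minimum. The level that follows brings a -40.0 kcal/mol reaction energy at PBE0-D3(BJ)/def2-TZVP//B3LYP-D3(BJ)/def2-SVP in the gas phase, in electronic energy, between the reactant and the product, each at its lowest located minimum. The last two entries are a -37.8 kcal/mol reaction energy at ωB97M-V/def2-TZVP//B3LYP-D3(BJ)/def2-SVP in the gas phase, in electronic energy, between the reactant and the product, each at its lowest located minimum and a -42.3 kcal/mol reaction energy at ωB97X-D/def2-SVP//B3LYP-D3(BJ)/def2-SVP in the gas phase, in electronic energy, between the reactant and the product, each at its lowest located minimum.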